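In the reaction as drawn, a methyl group sits on each nitrogen of the carbodiimide, and a methoxy group sits on the ring carbon next to the one that bears the carboxyl group of the acid: `CN=[C:6]=[N:3]C.COc1ccccc1[C:2](=[O:8])[OH:4]>>C/N=[C:6](/[NH:3]C)[O:8][C:2](c1ccccc1OC)=[O:4]`. The step drawn here, read from left to right, is an addition of a carboxylic acid to a carbodiimide over a ring of six, giving the O-acylisourea.

On the left stand two molecules. The first is dimethyl carbodiimide, `CN=[C:6]=[N:3]C`. Its central carbon is C6, joined by a double bond to each of two nitrogens, and one of those nitrogens is N3. C6 carries no hydrogen. The second molecule is ortho-methoxybenzoic acid, `COc1ccccc1[C:2](=[O:8])[OH:4]`. Its carboxyl carbon C2 stands on the benzene ring, with a double bond to O8 and a single bond to O4, and O4 carries H4.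

On the right stands one molecule, `C/N=[C:6](/[NH:3]C)[O:8][C:2](=[O:4])c1ccccc1OC`, which holds every atom of the two on the left. Two bonds are new there: C6-O8 forms and joins the two molecules, and N3-H4 forms. One bond is gone: O4-H4 breaks, and H4 passes from O4 to N3. N3-C6 drops to a single bond, O8-C2 drops to a single bond, and C2-O4 rises to a double bond. Around C6, the product has a double bond to the unlabelled nitrogen and single bonds to N3 and O8. N3 has three single bonds, to its methyl carbon, to the former H4 and to C6. O8 bridges C6 and C2. No formal charge is drawn on any atom of either side.

Reaction energies are differences between the separate, relaxed molecules of the two sides; both levels are run on one set of geometries, from B3LYP-D3(BJ)/def2-SVP; all energies are electronic energies in the gas phase. From B3LYP-D3(BJ)/def2-SVP to ωB97M-V/def2-TZVP this step's reaction energy goes from -22.1 kcal/mol to -19.5 kcal/mol; the shift is +2.6 kcal/mol. Within the class, over 49 counted steps, shifts run from +2.0 kcal/mol to +3.1 kcal/mol in eight cases of ten, with a median of +2.3 kcal/mol; this step, one of those counted, lies inside that span. As to a further step of the class, the reaction energy at ωB97M-V/def2-TZVP is estimated as the one at B3LYP-D3(BJ)/def2-SVP plus 2.3 kcal/mol, give or take 0.8 kcal/mol, that span's farthest reach from its median; that margin is on the change of level alone. Worked on this step, -22.1 kcal/mol plus 2.3 kcal/mol makes -19.8 kcal/mol, against -19.5 kcal/mol at ωB97M-V/def2-TZVP; 0.3 kcal/mol apart, inside the margin.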